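The forecaster could see the structures, the bonds that change, the level, the medium and the question. It could see no number from the calculation. So I begin where it began, with the drawing alone.

The reaction as drawn is `C#C[CH:6]([CH:9]=C)[NH:1][CH:4]=O>>C=[CH:9][CH:4]=O.[H]/[N:1]=[CH:6]\C#C`.

I read the left side. N1 carries a hydrogen and the formyl carbon C4. N1 is also bonded to C6. C6 carries the alkyne and the vinyl carbon C9.

Now the right side. C4 sits on C9 in an aldehyde, and N1 is doubly bonded to C6. The hydrogen stays on N1.

So C4-C9 forms, C9-C6 breaks and C4-N1 breaks, while C6-N1 rises to a double bond. The reacting atoms N1, C4, C9 and C6 make a ring of four atoms at the transition state.

That is the frame. Next I retell the forecaster's reasoning.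

The forecaster reasoned that two single bonds would be exchanged across that ring. It argued that the orbital phases would be unfavourable for such an exchange. It expected a barrier above ordinary pericyclic values. The forecaster thought the vinyl group, the alkyne and the carbonyl would soften this only slightly. It reasoned that an amide carbon-nitrogen bond and a carbon-carbon single bond would both have to break.

Then came the geometry. The forecaster expected a tight four-centre arrangement to hold the partners close. It expected the breaking C9-C6 to be stretched slightly past the forming C4-C9. It reasoned that C9-C6 should by then be far along its cleavage. It expected bond making and bond breaking to be about equally complete, and it judged the transition state central.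

Now I go to the calculation, one item at a time. What follows is electronic energy at ωB97M-V/def2-TZVP on geometries from B3LYP-D3(BJ)/def2-SVP in the gas phase wherever nothing else is named, with each barrier counted from the minimum at the reactant end of the path.

How high is the step? The barrier in electronic energy above the minimum at the reactant end of the path in the gas phase, always with the saddle point and the minima on both sides as optimised at B3LYP-D3(BJ)/def2-SVP, comes to 91.5 kcal/mol at B3LYP-D3(BJ)/def2-SVP, 95.8 kcal/mol at M06-2X/def2-TZVP and 96.0 kcal/mol at ωB97M-V/def2-TZVP. The blind forecast of 62.0 kcal/mol for the barrier in electronic energy above the minimum at the reactant end of the path at ωB97M-V/def2-TZVP//B3LYP-D3(BJ)/def2-SVP in the gas phase came out 34.0 kcal/mol too low.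

I note the other end of the path too. Next comes a 29.1 kcal/mol reaction energy in electronic energy between the minima at the two ends of the path at ωB97M-V/def2-TZVP//B3LYP-D3(BJ)/def2-SVP in the gas phase.

What kind of saddle point is this? The calculation finds a single imaginary frequency of 743i cm-1, and the path runs in one stage.

I take the new bond now. The optimised structure has a C4-C9 distance of 1.81 Å at the transition state, and the path ends with a C4-C9 distance of 1.48 Å at the product end of the path. The blind forecast of 2.08 Å for C4-C9 at the transition state came out 0.27 Å too long.

On to the carbon-carbon bond that is lost. It starts with a C9-C6 distance of 1.52 Å at the reactant end of the path and stands at a C9-C6 distance of 2.08 Å at the transition state. The forecast of 2.12 Å for C9-C6 came out 0.04 Å too long, which counts as a hit. Side by side, C9-C6 at the transition state, 2.08 Å, is longer than C4-C9, 1.81 Å.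

One breaking bond remains, the link from nitrogen to the formyl carbon. It starts with a C4-N1 distance of 1.36 Å at the reactant end of the path and stands at a C4-N1 distance of 1.58 Å at the transition state.

Distances are settled, so I move to the electrons. The charges are IAO charges and the bond orders are of Wiberg's kind, in the IAO basis, at B3LYP-D3(BJ)/def2-SVP.

At the saddle point I read a bond order of 0.59 for C4-C9 at the transition state and a bond order of 0.36 for C9-C6. Beside them stand a bond order of 0.75 for C4-N1 and a bond order of 1.27 for C6-N1. Put directly, the bond order of C9-C6 at the transition state, 0.36, is smaller than that of C4-N1, 0.75.

Charges come in pairs, one atom at a time. The calculation assigns C9 with a charge of -0.13 e at the reactant end of the path and C9 with a charge of -0.21 e at the transition state. For the imine carbon I write down C6 with a charge of -0.02 e at the reactant end of the path and C6 with a charge of 0.07 e at the transition state.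

How far has each bond come? C4-C9 has made 55% of its change in bond order. C9-C6 has made 63% of its change in bond order. C4-N1 has made 39% of its change in bond order.

I compare those bonds in pairs. At the transition state, C4-N1 is less advanced than C4-C9, and at the transition state, C4-N1 is less advanced than C9-C6.

Two overall measures close the question. The three forming and breaking bonds have made 53% of their change in bond order on average at the transition state, and the saddle point carries a synchronicity of 0.87 at the transition state.

As for the look of the saddle point, the blind forecast that the transition state would be central holds: the saddle point is central.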